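Notes to self on the pair `N#C[CH2:3][NH2:2]` and `C[NH:2][CH2:3]C#N`. The single change: N2 carries a hydrogen in one member and a methyl group in the other. Everything else is the same, cyano group included. The varied group sits directly on a reacting atom, the one that picks up a bond.

The step itself, read off the drawing `N#C[CH2:3][NH2:2]>>N#C[CH-:3][NH3+:2]`: H3 moves from C3 to its neighbour N2. C3-H3 breaks and N2-H3 forms, and the three reacting atoms make a three-membered ring at the transition state. The product is drawn with a formal negative charge on C3 and a formal positive charge on N2. For the methyl member the drawing is `C[NH:2][CH2:3]C#N>>C[NH2+:2][CH-:3]C#N`.

Questions to keep open. What does the methyl group do to the barrier? What does N2 look like at the transition state in each member? Where does the step end in energy?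

Conventions for the energies: the level is ωB97M-V/def2-TZVP//B3LYP-D3(BJ)/def2-SVP in the gas phase and the energies are given in electronic energy, unless something else is named; a barrier is counted from the minimum at the reactant end of the path. At this level, from the hydrogen member to the methyl member the barrier goes down by 1.1 kcal/mol, from 71.4 kcal/mol to 70.3 kcal/mol.

Now the transition states. For the bookkeeping, charges are IAO charges and bond orders are Wiberg bond orders in the IAO basis, at B3LYP-D3(BJ)/def2-SVP. The group stands on N2. N2 is the atom to ask about at the start. The calculation finds that the charge on N2 at the transition state of the hydrogen member, -0.46 e, is more negative than that at the transition state of the methyl member, -0.31 e. How far have the two bonds come? For the hydrogen member the calculation gives that C3-H3 and N2-H3 are about equally far along at the transition state of the hydrogen member, and the transition state of the hydrogen member is late. For the methyl member, the transition state of the methyl member is central. For the remaining descriptors, this level of theory finds that the two members are about the same in the mean share of their change in bond order that the two forming and breaking bonds have made, the charge on C3, the charge on H3 and the synchronicity, all at the transition state.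

Then the end of the path. At this level, the reaction energy in electronic energy between the minima at the two ends of the path at ωB97M-V/def2-TZVP//B3LYP-D3(BJ)/def2-SVP in the gas phase for the hydrogen member, 45.7 kcal/mol, is higher than that for the methyl member, 43.2 kcal/mol.

What comes with the lower barrier in this pair? In this pair the lower barrier at ωB97M-V/def2-TZVP goes with the more positive charge on N2 at the transition state. In this pair the lower barrier goes with the lower reaction energy between the minima at the two ends of the path.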